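On seeing `C1CC[CH:3]=[N+:6]([O-:4])C1.C/[CH:2]=[CH:8]\C=O>>C[C@H:2]1[O:4][N:6]2CCCC[C@@H:3]2[C@H:8]1C=O`, the first thought would be that the nitrone unit should add across the carbon-carbon double bond beside the aldehyde group. That addition should close a new five-membered ring fused to the six-membered one. The step drawn here, read from left to right, is a 1,3-dipolar cycloaddition of a nitrone to an alkene. Partner A is `[O-:4][N+:6]1=[CH:3]CCCC1`, which bears C3, O4 and N6, and partner B is `C/[CH:2]=[CH:8]\C=O`, which bears C2 and C8. C3 is the ring carbon doubly bonded to N6, and N6 carries O4, with the formal positive charge on nitrogen and the formal negative charge on oxygen. C8 bears the aldehyde group and C2 the methyl group, and the two groups stand cis across the double bond. Two bonds form, C3-C8 and O4-C2. C3-N6 drops to a single bond, and so does C8-C2.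

A forecast made from these drawings alone would begin with the barrier. The forecaster reasoned that the aldehyde group should leave the alkene of partner B poor in electrons. It reasoned that the nitrone should donate into that alkene and so keep the barrier in check. The forecaster expected the methyl group cis to the aldehyde group to work against that help, and it expected a barrier without any special acceleration. The two new bonds were thought to differ. The forecaster reasoned that C3-C8 should be the shorter bond at the transition state, in the mistaken belief that it joins the centres with the largest orbital coefficients on the two partners, which for donation from the nitrone into the alkene are O4 and C2. It expected O4-C2 to be the longer bond, since it mistook C2 for a less activated centre, though C2 is the β carbon that the aldehyde group makes electrophilic. The forecaster concluded that the transition state should sit midway between the reactants and the product, given the barrier it expected and the pyramidal shape it pictured at C3 and C8. These expectations can now be taken one at a time.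

The exo transition state, with the aldehyde carbonyl group s-trans to the reacting C8-C2 double bond, has a single imaginary frequency of 391i cm-1. Along the path the bonds change in one stage. Energies come next, and energies are given in electronic energy at ωB97M-V/def2-TZVP//B3LYP-D3(BJ)/def2-SVP in the gas phase and a barrier is counted from the complex of the two partners, unless something else is named. The calculation arrives at a barrier that comes to 14.4 kcal/mol above the complex of the two partners, in electronic energy at ωB97M-V/def2-TZVP//B3LYP-D3(BJ)/def2-SVP in the gas phase. The blind forecast of 14.0 kcal/mol for the barrier in electronic energy above the complex of the two partners at ωB97M-V/def2-TZVP//B3LYP-D3(BJ)/def2-SVP in the gas phase came out 0.4 kcal/mol too low, which counts as a hit. Beyond the saddle point the same path carries a reaction energy of -20.2 kcal/mol between the minima at the two ends of the path, in electronic energy at ωB97M-V/def2-TZVP//B3LYP-D3(BJ)/def2-SVP in the gas phase. The cost of bending the two partners into their saddle-point shapes is paid on both sides: the electronic distortion energy of partner B at B3LYP-D3(BJ)/def2-SVP in the gas phase, 13.9 kcal/mol, is smaller than that of partner A, 17.2 kcal/mol. Set against that cost stands an electronic interaction energy of -29.5 kcal/mol between the two distorted partners at the transition state at B3LYP-D3(BJ)/def2-SVP in the gas phase. Across the two partners the frontier orbitals pair in two ways, and the gap from the HOMO of partner A to the LUMO of partner B at B3LYP-D3(BJ)/def2-SVP, 3.9 eV, is smaller than the gap from the HOMO of partner B to the LUMO of partner A at B3LYP-D3(BJ)/def2-SVP, 6.4 eV.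

For what comes next, charges are IAO charges and bond orders are Wiberg bond orders in the IAO basis, at B3LYP-D3(BJ)/def2-SVP. Charge passes between the partners on the way to the saddle point: partner A has given up 0.11 e of charge at the transition state, and partner B has taken up 0.11 e of charge at the transition state. Among the reacting atoms, the path starts with O4 with a charge of -0.53 e at the reactant end of the path and arrives at O4 with a charge of -0.41 e at the transition state. On the other partner it starts with C8 with a charge of -0.22 e at the reactant end of the path and arrives at C8 with a charge of -0.27 e at the transition state.

The forming bonds are the next question. The optimised structure has C3-C8 measuring 2.20 Å. The forecast of 2.20 Å for C3-C8 came out exactly right, which counts as a hit. Beside it stands O4-C2 measuring 1.86 Å. The forecast of 2.30 Å for O4-C2 came out 0.44 Å too long. Closing the ring brings the path to C3-C8 measuring 1.55 Å at the product end of the path and O4-C2 measuring 1.43 Å.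

How far the bonds have come at the saddle point is a matter of bond order. The new bonds stand at a C3-C8 bond order of 0.36 at the transition state and an O4-C2 bond order of 0.52. The bonds that were already in place stand at a C3-N6 bond order of 1.35, a C8-C2 bond order of 1.30 and an O4-N6 bond order of 1.13. Measured against the whole path, C3-C8 has made 38% of its change in bond order, and O4-C2 has made 54% of its change in bond order. The two forming bonds have made 46% of their change in bond order on average. On the place of the saddle point between the two ends, the blind forecast that the transition state would be central holds: the saddle point is central.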